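`Clc1ccccc1[C:2]#[N+:3][O-:4].C[C:8]1=[CH:9]C1`

C2-C8 forms and O4-C9 forms, and these are the two new bonds of the reaction. C2-N3 drops to a double bond, and C8-C9 drops to a single bond. The whole change, with its labels, is `Clc1ccccc1[C:2]#[N+:3][O-:4].C[C:8]1=[CH:9]C1>>C[C@@:8]12C[C@@H:9]1[O:4][N:3]=[C:2]2c1ccccc1Cl`.

The molecule that supplies C2 is `Clc1ccccc1[C:2]#[N+:3][O-:4]`. Its reacting atoms make a chain of three: C2 is triply bonded to N3, N3 carries a formal positive charge, and O4, singly bonded to N3, carries a formal negative charge. C2 has one substituent, a benzene ring with a chlorine atom on the ring carbon ortho to the point of attachment.

The other molecule is `C[C:8]1=[CH:9]C1`, a ring of three carbon atoms. C8 and C9 are the two doubly bonded ring atoms, and a methylene group joins them to complete the ring. C8 carries a methyl group, while C9 carries a single hydrogen atom. The two ends of the double bond are therefore different as drawn: one end is substituted with the methyl group, and the other is not.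

The product is `C[C@@:8]12C[C@@H:9]1[O:4][N:3]=[C:2]2c1ccccc1Cl`, and it has no formal charges. It contains a new five-membered ring, which runs C2, N3, O4, C9, C8 and back to C2. The chlorophenyl group remains on C2, which is now doubly bonded to N3. The methyl group remains on C8, which now has four carbon neighbours. C9 keeps its hydrogen atom and now bears O4. The methylene group remains bonded to C8 and C9, so the three-membered ring survives in the product and shares these two atoms with the five-membered ring. The drawn product is bicyclic, and C8 and C9 are both stereocentres.

A card of this reaction's class is counted over 54 reactions that we have computed ourselves, each with a path that joins its two ends; each is, as drawn, a 1,3-dipolar cycloaddition of a nitrile oxide to an alkene; all of them pair a nitrile oxide with a cyclopropene. Energies are electronic energies at ωB97M-V/def2-TZVP//B3LYP-D3(BJ)/def2-SVP in the gas phase; a barrier counts from the separated molecules. On the card the middle eight tenths of the barriers run from 8.6 kcal/mol to 12.7 kcal/mol, around a median of 9.7 kcal/mol. How far such an estimate carries, the members show: left out in turn and given the median of the others, they are missed by 1.4 kcal/mol on the mean; for 70% of them the estimate lies within two kcal/mol. For this reaction the estimate, the median of the other members, is 9.7 kcal/mol. The barrier from the calculation itself is 11.6 kcal/mol. Against the card's middle eight tenths this barrier lies inside the span. The estimate missed by 1.9 kcal/mol, too low; that is about as large as the card's mean error of 1.4 kcal/mol. At the saddle point, C2-C8 measures 2.26 Å to 2.31 Å in eight of ten of the card's reactions, 2.28 Å by the card's estimate and 2.28 Å in the calculation; O4-C9 measures 2.35 Å to 2.52 Å in eight of ten of the card's reactions, 2.43 Å by the card's estimate and 2.33 Å in the calculation. The saddle point is early, judged by how far the bond changes have come.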